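The bonds to be made and broken are named by the atom labels of `CC(=O)[C:8]#[N+:5][O-:3].CCN(C)[C:4]#[N:1]>>CCN(C)[c:4]1[o:3][n:5][c:8](C(C)=O)[n:1]1`. As drawn, from left to right, this step is a 1,3-dipolar cycloaddition of a nitrile oxide to a nitrile. The left-hand molecule, `CC(=O)[C:8]#[N+:5][O-:3]`, is the nitrile oxide. Its three reacting atoms are C8, N5 and O3, in a chain. C8 is joined to N5 by a triple bond, N5 carries the formal plus charge, and O3 carries the formal minus charge. C8 bears an acetyl group, and O3 is bonded to N5 alone. The right-hand molecule, `CCN(C)[C:4]#[N:1]`, is the nitrile. Its two reacting atoms are C4 and N1, joined by a triple bond. C4 bears an amino nitrogen, and that nitrogen carries one ethyl group and one methyl group. N1 is a terminal nitrogen with nothing else on it. None of the five reacting atoms bears a hydrogen.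

Two bonds form. C8-N1 joins the carbon end of the nitrile oxide to the nitrogen of the nitrile, and O3-C4 joins the oxygen end of the nitrile oxide to the carbon of the nitrile. No bond breaks outright. C8-N5 drops from a triple to a double bond, and N1-C4 drops from a triple to a double bond. N5-O3 is drawn as a single bond on both sides of the arrow. At the saddle point the reacting atoms form a ring of five atoms.

The product, `CCN(C)[c:4]1[n:1][c:8](C(C)=O)[n:5][o:3]1`, holds a new five-membered ring of C4, O3, N5, C8 and N1, and the formal charges on N5 and O3 are gone. The acetyl group stays on C8, and the amino nitrogen with its ethyl and methyl groups stays on C4.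

Both barriers count from the separated molecules, at B3LYP-D3(BJ)/def2-SVP in the gas phase, with geometries and harmonic frequencies of that level; in this class two molecules meet at the saddle point. Added here is the change in zero-point energy, the energy that a molecule's vibrations keep even at absolute zero. This reaction's barrier: 5.5 kcal/mol in electronic energy, 6.3 kcal/mol with zero-point energy; the correction is +0.8 kcal/mol. 56 reactions of the class are counted: their median correction is +0.7 kcal/mol, and four of five run from +0.4 kcal/mol to +1.2 kcal/mol. A margin of 0.5 kcal/mol around the electronic barrier plus 0.7 kcal/mol took in at least four in five of these reactions: keep it for a further reaction. Here: 5.5 kcal/mol plus 0.7 kcal/mol makes 6.2 kcal/mol, against 6.3 kcal/mol computed: 0.1 kcal/mol apart, inside the margin.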